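The bonds to be made and broken carry their atom labels in the reaction `CC(C)O[CH2:3][C:5](=O)[N:2]=[N+:8]=[N-:6]>>CC(C)O[CH2:3][N:2]=[C:5]=O.[N:8]#[N:6]`. The step drawn here, read from left to right, is a Curtius rearrangement. One bond forms, C3-N2, and two bonds break, C3-C5 and N2-N8. The reactant `CC(C)O[CH2:3][C:5](=O)[N:2]=[N+:8]=[N-:6]` is an acyl azide, an open-chain molecule with no ring. At one end of the chain stands an isopropyl group, whose central carbon bears the ether oxygen. That oxygen is bonded to the methylene carbon C3, which also carries two hydrogens and is joined to the carbonyl carbon C5. As drawn, C5 has three neighbours: C3, the carbonyl oxygen and N2. The azide group is a chain of three nitrogen atoms, N2, N8 and N6. N2 is singly bonded to C5 and doubly bonded to N8. N8 bears a formal positive charge and is doubly bonded to N6, which bears a formal negative charge. These two charges cancel, and the molecule as a whole is neutral. The isopropoxy group and both hydrogens on C3 appear unchanged on both sides of the arrow, as does the oxygen on C5. In the product `CC(C)O[CH2:3][N:2]=[C:5]=O`, an isocyanate, C5-N2 rises to a double bond. N2 now bears C3 and C5, and C5 bears N2 and the oxygen, with a double bond to each. N8 and N6 form dinitrogen, `[N:8]#[N:6]`, in which N8-N6 rises to a triple bond and neither atom carries a formal charge. On geometries from B3LYP-D3(BJ)/def2-SVP throughout: electronic energies in the gas phase, with barriers from the reactant at its lowest located minimum. The barrier of this step: 35.4 kcal/mol at B3LYP/def2-SVP; 35.6 kcal/mol at B3LYP-D3(BJ)/def2-SVP; the move, +0.2 kcal/mol. In its class, 203 steps computed alike, the same change comes to +0.3 kcal/mol in the median and to between -0.2 kcal/mol and +0.6 kcal/mol in eight of ten: this step lies inside that span. A small median move, +0.3 kcal/mol: on a next step of this class computed alike allow for 0.5 kcal/mol around the barrier at B3LYP/def2-SVP with the median added: so near the sum came to the barrier at B3LYP-D3(BJ)/def2-SVP in eight of ten or more of these steps. On this step itself 35.4 kcal/mol with the median added gives 35.7 kcal/mol, 0.1 kcal/mol from the 35.6 kcal/mol at B3LYP-D3(BJ)/def2-SVP: within that allowance.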